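The ring of atoms in which the bonds change can be read from the reaction as drawn: `C=C/[CH:7]=[N+:9](/C)[O-:3].N#CC[CH:2]=[CH2:5]>>C=C[C@H:7]1[N:9](C)[O:3][CH2:5][C@@H:2]1CC#N`. The step drawn here, read from left to right, is a 1,3-dipolar cycloaddition of a nitrone to an alkene. At the saddle point, which is of the endo kind, the reacting atoms C7, N9, O3, C5 and C2 stand in a ring of five atoms. Three of these atoms come from the nitrone, where C7 is doubly bonded to N9 and N9 is singly bonded to O3. In that molecule N9 carries the formal positive charge and O3 the formal negative charge. The other two atoms come from the alkene, where C2 is doubly bonded to C5. Beyond the reacting atoms, the nitrone bears a methyl group on N9 and a vinyl group on C7, and C7 also has one hydrogen. The double bond of the vinyl group stands directly beside the C7-N9 double bond. The alkene is terminal: C5 is a methylene end with two hydrogens, while C2 bears one hydrogen and a cyanomethyl group. A single methylene carbon therefore separates C2 from the cyano group. Two bonds form in this step: C7-C2 joins the carbon of the nitrone to the inner carbon of the alkene, and O3-C5 joins the oxygen of the nitrone to the methylene end of the alkene. C7-N9 drops to a single bond, and C2-C5 drops to a single bond. N9-O3 is drawn as a single bond on both sides of the arrow. The product carries formal charges on neither N9 nor O3. Its ring runs from C7 through N9, O3, C5 and C2 and back to C7. N9 keeps its methyl group, C7 its vinyl group and C2 its cyanomethyl group, and C5 is now a ring methylene lying between O3 and C2. C7 and C2, neighbours in the ring, are drawn as stereocentres. The vinyl and cyano groups keep their drawn multiple bonds. Energies are electronic, at B3LYP-D3(BJ)/def2-SVP in the gas phase, counted from the complex of the two partners; how far a bond has come means the share made of its change in Wiberg bond order between the path's two ends. 20.0 kcal/mol is the barrier, -12.3 kcal/mol the reaction energy. The saddle point has C7-C2 at 2.16 Å (bond order 0.42) and O3-C5 at 1.97 Å (bond order 0.45). There the two forming bonds have come 45% of their way on the mean; in its class, 415 steps computed alike, the median is 39% and eight of ten lie between 30% and 42%: this step lies over the upper end of that span. These steps split at their median reaction energy, -20.9 kcal/mol: the more downhill half has its saddle points at a median of 37%, the other half at 41%: in this class the bonds have come less far at the saddle points of the more downhill steps; this step is of the less downhill half. Its class beside two others computed alike, in the order of their median reaction energies; each gives that median and the median of how far the bonds have come at the saddle points: a 1,3-dipolar cycloaddition of a nitrile ylide to an alkyne, 46 steps: -91.5 kcal/mol, 16%; this step's class, 415 steps: -20.9 kcal/mol, 39%; a Cope rearrangement, 509 steps: -2.0 kcal/mol, 49%. Eight of ten or more of the steps of this step's class keep within 9 points of its median; allow for as much on a next step of the class; less far the more downhill that next step is.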